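Bonds to make and break in `c12[nH]ccc1cc(/N=C/c1[c:8]([O-:5])c(cc(Br)c1Br)OCC)cc2.C[CH2:6][Br:7]>>c1(c(Br)c(Br)cc(OCC)[c:8]1[O:5][CH2:6]C)/C=N/c1cc2c(cc1)[nH]cc2.[Br-:7]`: O5-C6 forms, C6-Br7 breaks. In the substrate O5 bears the negative charge and is bonded to the ring carbon C8 alone; C6 is the methylene carbon of the bromoethane, bonded to Br7. In the product O5 is bonded to both C8 and C6, the ring has two ethoxy groups on neighbouring carbons, and Br7 is a free bromide anion. What happens here is a displacement of halide from an alkyl halide by an aryloxide.

Open questions for these notes. How high is the saddle point? And when I write "the barrier", which kind of energy do I mean, and counted from what? One saddle point, several correct numbers, each needing its name.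

For everything below, the zero is the separate molecules, with gas-phase electronic energy, unless said otherwise. Both energies and geometries stem from OrbMol v2 (a neural network potential).

The bare number: the saddle point has a barrier of 5.4 kcal/mol in electronic energy above the separated molecules. The barrier comes from one starting conformer.

Now the kind of energy. The low-mode treatment after Grimme places each vibration's entropy between that of a harmonic oscillator and that of a free rotor, nearer the rotor the softer the vibration, while zero-point energy and enthalpy stay harmonic. With that treatment the same saddle point has a barrier of 18.4 kcal/mol in free energy (low modes treated after Grimme, 298 K, 1 atm) above the isolated molecules. Put as a shift, free energy instead of electronic energy lifts the barrier counted from the separated molecules by 13.0 kcal/mol.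

Now the zero. The substrate and the bromoethane can be taken apart from each other or as one bound pair, and that pair is a zero of its own. Back in electronic energy, the saddle point then has a barrier of 17.1 kcal/mol in electronic energy above the complex of the two partners. The gap between the two zeros: from the two partners' complex the electronic barrier is 11.7 kcal/mol higher than from the separate molecules. The free-energy counterpart is a barrier of 17.5 kcal/mol in free energy above the two partners' complex. The potential was fitted to ωB97M-V with def2-TZVPD.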